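How high is the barrier of the step `C[C@@:4]1(Oc2ccccc2)[CH2:2][C:3](=O)[CH2:1]1>>C[C:4](Oc1ccccc1)=[CH2:1].O=[C:3]=[CH2:2]`, and which number is meant once the kind of energy, the level and the medium are named?

Two bonds have to break, C2-C4 and C1-C3, and the drawing joins no pair of atoms that were apart in the reactant. The reactant is a ketone in a four-membered ring, with a methyl group and a phenoxy group on one ring carbon. C2-C3 rises to a double bond, and C4-C1 rises to a double bond. C4 carries the methyl and phenoxy groups, so both groups end up on the alkene `C=C(C)Oc1ccccc1`. C3 keeps its oxygen and leaves with C2 as the ketene `C=C=O`. As drawn, from left to right, this step is a [2+2] cycloreversion of a cyclobutanone to a ketene and an alkene.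

Three questions are open. How high does the saddle point stand above the reactant? What happens to that figure from one kind of energy to the next? And what do other levels and a continuum solvent do to it?

What follows is electronic energy at ωB97M-V/def2-TZVP on geometries from B3LYP-D3(BJ)/def2-SVP in the gas phase wherever nothing else is named, with each barrier counted from the reactant at its lowest located minimum. The step has a 48.2 kcal/mol barrier above the reactant at its lowest located minimum, in electronic energy at ωB97M-V/def2-TZVP//B3LYP-D3(BJ)/def2-SVP in the gas phase.

The first move away from bare electronic energy is the zero-point term, and here the step shows a 46.7 kcal/mol barrier above the reactant at its lowest located minimum, in electronic energy with zero-point energy at ωB97M-V/def2-TZVP//B3LYP-D3(BJ)/def2-SVP in the gas phase. Enthalpy comes next, with a 46.7 kcal/mol barrier above the reactant at its lowest located minimum, in enthalpy at ωB97M-V/def2-TZVP//B3LYP-D3(BJ)/def2-SVP in the gas phase.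

The free energy of activation is the difference in free energy between the saddle point and the reactant, the quantity that enters the rate constant of transition state theory.

For this step the calculation has a 46.7 kcal/mol barrier above the reactant at its lowest located minimum, in free energy (harmonic, 1 atm) at ωB97M-V/def2-TZVP//B3LYP-D3(BJ)/def2-SVP in the gas phase. The treatment of the low modes is the next choice, and with it the step has a 46.7 kcal/mol barrier above the reactant at its lowest located minimum, in free energy (low modes after Grimme, 1 atm) at ωB97M-V/def2-TZVP//B3LYP-D3(BJ)/def2-SVP in the gas phase. The standard state is the choice after that, and the harmonic treatment then gives a 46.7 kcal/mol barrier above the reactant at its lowest located minimum, in free energy (harmonic, 1 M) at ωB97M-V/def2-TZVP//B3LYP-D3(BJ)/def2-SVP in the gas phase. With both choices made, the step stands at a 46.7 kcal/mol barrier above the reactant at its lowest located minimum, in free energy (low modes after Grimme, 1 M) at ωB97M-V/def2-TZVP//B3LYP-D3(BJ)/def2-SVP in the gas phase.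

The level used for the geometries has a shift of its own to report. Going from electronic energy to free energy (low modes after Grimme, 1 M) at B3LYP-D3(BJ)/def2-SVP in the gas phase lowers the barrier, counted from the reactant at its lowest located minimum, by 1.5 kcal/mol.

Now the level of theory, on unchanged geometries. On the geometries optimised at B3LYP-D3(BJ)/def2-SVP, the saddle point's and those of the minima on both sides, the barrier in electronic energy above the reactant at its lowest located minimum in the gas phase comes to 40.4 kcal/mol at B3LYP-D3(BJ)/def2-SVP, 37.9 kcal/mol at B3LYP-D3(BJ)/def2-TZVP, 47.9 kcal/mol at M06-2X/6-311+G(d,p) and 48.2 kcal/mol at ωB97M-V/def2-TZVP. Two of these levels can also be written as shifts. With B3LYP-D3(BJ)/def2-SVP as the reference, B3LYP-D3(BJ)/def2-TZVP//B3LYP-D3(BJ)/def2-SVP gives a barrier, counted from the reactant at its lowest located minimum, that is 2.5 kcal/mol lower, in electronic energy in the gas phase. With B3LYP-D3(BJ)/def2-SVP as the reference, M06-2X/6-311+G(d,p)//B3LYP-D3(BJ)/def2-SVP gives a barrier, counted from the reactant at its lowest located minimum, that is 7.5 kcal/mol higher, in electronic energy in the gas phase.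

The medium comes last, with two continuum models for each of two solvents. Acetonitrile is the first solvent. At B3LYP-D3(BJ)/def2-SVP, in electronic energy, a conductor-like polarizable continuum model of acetonitrile in place of the gas phase lowers the barrier, counted from the reactant at its lowest located minimum, by 3.1 kcal/mol. At B3LYP-D3(BJ)/def2-SVP, in electronic energy, the SMD (solvation model based on density) continuum model of acetonitrile in place of the gas phase lowers the barrier, counted from the reactant at its lowest located minimum, by 1.8 kcal/mol. Toluene is the second. At B3LYP-D3(BJ)/def2-SVP, in electronic energy, a conductor-like polarizable continuum model of toluene in place of the gas phase lowers the barrier, counted from the reactant at its lowest located minimum, by 1.4 kcal/mol. At B3LYP-D3(BJ)/def2-SVP, in electronic energy, the SMD (solvation model based on density) continuum model of toluene in place of the gas phase moves the barrier, counted from the reactant at its lowest located minimum, by 0.1 kcal/mol, which counts as about the same.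

There remains the far end of the path, where the alkene and the ketene stand apart. The step has a reaction energy of 16.3 kcal/mol between the minima at the two ends of the path, in electronic energy at B3LYP-D3(BJ)/def2-SVP in the gas phase. It also has a reaction energy of 17.4 kcal/mol between the minima at the two ends of the path, in electronic energy at ωB97M-V/def2-TZVP//B3LYP-D3(BJ)/def2-SVP in the gas phase.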